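Question: `Cl[c:9]1o[cH:1][cH:3][cH:4]1.F[B-](F)(F)/[O+]=C/[CH:2]=[CH:5]/C(F)(F)F>>F[B-](F)(F)/[O+]=C/[C@@H:2]1[C@@H:1]2O[C@@:9](Cl)([CH:4]=[CH:3]2)[C@H:5]1C(F)(F)F` In this cycloaddition of a chlorinated furan ring to an enal bound to boron trifluoride, which carbon atom of the furan ring or of the alkene becomes more positive than any other on the way to the transition state?

Answer: As drawn, a five-membered furan ring with a chlorine atom beside its oxygen meets an alkene that has a trifluoromethyl group at one end and the boron-bound aldehyde group at the other. Two bonds form, C9-C5 and C1-C2, and an oxygen-bridged bicycle results. To name the molecules, partner A is `Cl[c:9]1[cH:4][cH:3][cH:1]o1`, which bears C1, C3, C4 and C9, and partner B is `F[B-](F)(F)/[O+]=C/[CH:2]=[CH:5]/C(F)(F)F`, which bears C2 and C5. For the furan ring and the alkene, where the path begins, the two partners lie side by side in one complex.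

In e, and in the order reactant end of the path, transition state, product end, the labelled atoms bear these IAO charges, at B3LYP-D3(BJ)/def2-SVP: C9 0.13, 0.17, 0.21; C4 -0.21, -0.12, -0.15; C3 -0.19, -0.16, -0.14; C1 0.01, 0.14, 0.09; C5 -0.12, -0.16, -0.17; C2 -0.14, -0.21, -0.16. The furan carbon next to the ring oxygen that holds a hydrogen atom is C1, and among the labelled atoms C1 has become more positive by 0.13 e on the way to the transition state, more than any other. For the chlorofuran taken whole, ring and chlorine atom alike, partner A as a whole bears a net charge of +0.39 e at the transition state: it has given up that much negative charge to the other partner.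

The Wiberg bond orders (IAO basis, at B3LYP-D3(BJ)/def2-SVP) of the bonds that change, again at the reactant end of the path, the transition state and the product end: C9-C5 0.03, 0.58, 0.92; C1-C2 0.01, 0.18, 0.89; C4-C3 1.27, 1.57, 1.90; C9-C4 1.54, 1.16, 0.99; C3-C1 1.62, 1.31, 1.00; C5-C2 1.77, 1.27, 0.97. C9 is the ring carbon that holds the chlorine atom, C5 the alkene carbon that holds the trifluoromethyl group, and C2 the alkene carbon next to the aldehyde group; of the bonds that form or break, C9-C5, which forms, has come furthest at the transition state, 62% of its change in bond order, and C1-C2, which forms, least, 20%. Over the bonds that form or break (C9-C5 and C1-C2), and not over those that only change their order, the synchronicity at the transition state comes to 0.48; at 1 all of them would have gone through the same share of their change in bond order. Reactant end of the path, transition state, product end: in that order, the sum of the Wiberg orders of the changing bonds that end at one atom: C1 (C1-C2 and C3-C1): 1.63, 1.49, 1.89, the transition state's the lowest of the three. With the reacting atoms in a ring of six atoms, in the exo arrangement, the calculation gives a barrier of 8.0 kcal/mol in electronic energy above the separated molecules at ωB97M-V/def2-TZVP//B3LYP-D3(BJ)/def2-SVP in the gas phase.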